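What the two paths share: the same pair of molecules, the nitrone `C=CC[N+:2](=[CH2:5])[O-:8]` and the alkyne `c1cncc([C:1]#[CH:9])c1`. Both paths join the chain C5, N2, O8 of the nitrone to the two alkyne carbons, C1 and C9, and the reacting atoms form a ring of five atoms at the transition state. C1 carries the pyridine ring, C9 carries one hydrogen, and the allyl group stays on N2. In either case two new bonds form, C5-N2 drops to a single bond, and C1-C9 drops to a double bond.

The fork is which alkyne carbon goes to which end of the nitrone. On the substituted carbon at carbon path, C5-C1 forms and O8-C9 forms, giving `C=CC[N:2]1[CH2:5][C:1](c2cccnc2)=[CH:9][O:8]1`. On the substituted carbon at oxygen path, C5-C9 forms and O8-C1 forms, giving `C=CC[N:2]1[CH2:5][CH:9]=[C:1](c2cccnc2)[O:8]1`. The pyridine ring ends up on a ring carbon bonded to C5 in one product and on a ring carbon bonded to O8 in the other.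

Open questions for these notes. How long are the new bonds at each transition state? How far has each pair come? How high is each barrier? Which pair of new bonds goes with which barrier?

A note on how I track bond change: the bond orders are of Wiberg's kind, in the IAO basis, at B3LYP-D3(BJ)/def2-SVP.

Take the substituted carbon at carbon path. Its optimised transition state has 2.25 Å for C5-C1 and 2.02 Å for O8-C9 at the transition state of the substituted carbon at carbon path. In bond-order terms, on average the two forming bonds stand at 31% of their change in bond order.

Now the substituted carbon at oxygen path, with its own pair of new bonds. Here the optimised structure has 2.14 Å for C5-C9 and 2.24 Å for O8-C1 at the transition state of the substituted carbon at oxygen path. On average the two forming bonds stand at 30% of their change in bond order.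

Now the heights, from the common start. Unless something else is named, an energy here is an electronic energy at ωB97M-V/def2-TZVP on geometries from B3LYP-D3(BJ)/def2-SVP in the gas phase, and a barrier is counted from the separated molecules. In the calculation, from the substituted carbon at oxygen path to the substituted carbon at carbon path the barrier in electronic energy above the separated molecules at ωB97M-V/def2-TZVP//B3LYP-D3(BJ)/def2-SVP in the gas phase goes up by 1.5 kcal/mol, from 11.7 kcal/mol to 13.2 kcal/mol. The substituted carbon at oxygen path is favoured over the substituted carbon at carbon path, of the paths computed.

Next, what sets the two transition states apart. How evenly do the two new bonds come along on each path? The synchronicity at the transition state of the substituted carbon at carbon path, 0.99, is larger than that at the transition state of the substituted carbon at oxygen path, 0.80. Bond by bond, at the transition state of the substituted carbon at carbon path, O8-C9 and C5-C1 are about equally far along.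

And where do the transition states stand along their paths? The transition state is early in both paths.

Then the products, each with its ring of five atoms. How do the two reaction energies compare? The reaction energy in electronic energy between the separate, relaxed molecules of the two sides at ωB97M-V/def2-TZVP//B3LYP-D3(BJ)/def2-SVP in the gas phase on the substituted carbon at oxygen path, -52.5 kcal/mol, is lower than that on the substituted carbon at carbon path, -50.9 kcal/mol.

Beside the barrier gap, I keep a second comparison from the calculation: the barrier in electronic energy above the separated molecules at B3LYP-D3(BJ)/def2-SVP in the gas phase on the substituted carbon at carbon path, 8.0 kcal/mol, is higher than that on the substituted carbon at oxygen path, 6.1 kcal/mol.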